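Bonds to make and break in `C1NCCN(Cc2c[c:3]c(N(C[CH:1]=[CH2:4])C(c3cnc4c(n3)cccc4)=O)c(-c3[nH]c4c(cccc4)n3)c2)C1>>n1c2c(cccc2)ncc1C(N1c2c(-c3nc4c(cccc4)[nH]3)cc(c[c:3]2[CH2:4][CH:1]C1)CN1CCNCC1)=O`: C4-C3 forms, C4-C1 becomes single, and no drawn bond breaks. In kind, the step is an attack of an aryl radical on an allyl group that closes a six-membered ring.

Now the neighbours, for later me. In the reactant, C3 is the aryl carbon with the open valence, and it is bonded to the ring carbon that carries the amide nitrogen. That nitrogen holds the allyl group: a methylene, then C1, then the terminal C4. It also holds the quinoxaline carbonyl group. The ring carbon on the other side of the nitrogen-bearing carbon holds the benzimidazole, and the piperazine, hung on a methylene, sits meta to C3. As drawn, C3 bonds to the terminal carbon, C4, and in the product C1 carries the unpaired electron. The new ring runs through the nitrogen, the methylene, C1, C4, C3 and the ring carbon.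

Open questions: how far apart are C4 and C3 at the transition state, and how long is C4-C1 there? The transition state has C4-C3 of length 2.34 Å at the saddle point, with C4-C1 measuring 1.35 Å at the transition state. For scale, take C4-C1 at 1.32 Å at the path's start. On the other side of the step stand C4-C1 at 1.49 Å at the product end and C4-C3 at 1.51 Å at the path's end.

How high is the climb to that structure, and where does the step finish? For the energies, barriers start from the minimum at the start of the path, in gas-phase electronic energy. A neural network potential named OrbMol v2 gave structures and energies. The climb comes out as a 4.1 kcal/mol barrier. The balance of the whole step is a reaction energy that comes to -39.7 kcal/mol from one end of the path to the other. The path started from one starting conformer. The potential approximates ωB97M-V with def2-TZVPD.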